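`CCC[CH2:5][C:7][O:4]C`

The bond to be made is H5-C7 and the bond to be broken is H5-C5, both read from the reaction `CCC[CH2:5][C:7][O:4]C>>CCC/[CH:5]=[CH:7]\[O:4]C`. The step drawn here, read from left to right, is a 1,2-shift of hydrogen in a singlet carbene. The reactant, `CCC[CH2:5][C:7][O:4]C`, is a carbene: its carbene centre C7 carries two substituents, the oxygen O4 of a methoxy group and the methylene carbon C5, and it bears no hydrogen. C5 holds two hydrogens, H5 among them, and is joined to a propyl chain. In the product, C5-C7 rises to a double bond. That product, `CCC/[CH:5]=[CH:7]\[O:4]C`, is an enol ether: C7 bears the former H5 and O4, C5 bears its one remaining hydrogen and the propyl chain, and the propyl chain and O4 stand cis across the double bond as drawn. The two levels differ in how the energy is computed, not in the structures: the geometries are those of B3LYP-D3(BJ)/def2-SVP; by reaction energy is meant the difference between the reactant and the product, each at its lowest located minimum; the comparison is of electronic energies in the gas phase. The reaction energy of this step is -42.6 kcal/mol at B3LYP-D3(BJ)/def2-SVP, -41.7 kcal/mol at B3LYP-D3(BJ)/def2-TZVP: the reaction energy shifts by +0.9 kcal/mol. In this class, with 117 steps counted, the same change of level shifts the reaction energy by +1.5 kcal/mol in the median, by +0.7 kcal/mol to +2.2 kcal/mol in eight of ten; among those counted, this step lies inside that span. For a further step in this class, the estimate of the reaction energy at B3LYP-D3(BJ)/def2-TZVP is the value at B3LYP-D3(BJ)/def2-SVP plus 1.5 kcal/mol, give or take 0.8 kcal/mol, as far as that span reaches from the median; the margin is on the shift between the two levels alone, not on how accurate either level is. For this step the rule yields -42.6 kcal/mol plus 1.5 kcal/mol, that is -41.1 kcal/mol; at B3LYP-D3(BJ)/def2-TZVP the calculation gives -41.7 kcal/mol; the two values lie 0.6 kcal/mol apart, inside the margin.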